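Start with the drawing, two reagents side by side: `[CH:4]#[N+:3][O-:1].FC(F)(F)[C:9](C(F)(F)F)=[O:5]>>FC(F)(F)[C:9]1(C(F)(F)F)[O:1][N:3]=[CH:4][O:5]1`. On the left, C4 carries one hydrogen and nothing else, and it is joined to N3, which bears the positive formal charge. N3 in turn holds O1, which bears the negative one. On the other partner, C9 carries two trifluoromethyl groups and is double-bonded to O5. Nothing on C4 gets in the way of a plain reading of the drawing: each end of the three-atom unit has one atom of the carbonyl group to reach.

The step drawn here, read from left to right, is a 1,3-dipolar cycloaddition of a nitrile oxide to a carbonyl group.

Two bonds form, C4-O5 and O1-C9. O5-C9 drops to a single bond. C4-N3 is drawn triple on the left and double on the right. The product has a five-membered ring made of C9, O1, N3, C4 and O5, and both trifluoromethyl groups stay on C9.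

The saddle point, where the reacting atoms form a ring of five atoms, and the minima on both sides were optimised at B3LYP-D3(BJ)/def2-SVP. Every other level here is a single point on those geometries. How high is the barrier, and how far does the number differ from level to level?

Energies are given in electronic energy at B3LYP-D3(BJ)/def2-SVP in the gas phase, unless something else is named, and a barrier is counted from the separated molecules. On the optimised structures the calculation finds a 5.7 kcal/mol barrier in electronic energy above the separated molecules at B3LYP-D3(BJ)/def2-SVP in the gas phase. One single point keeps the functional and swaps the basis set, and it comes to a 4.0 kcal/mol barrier in electronic energy above the separated molecules at B3LYP-D3(BJ)/6-31G(d)//B3LYP-D3(BJ)/def2-SVP in the gas phase. The other swaps both, and there the result is a 9.7 kcal/mol barrier in electronic energy above the separated molecules at M06-2X/def2-TZVP//B3LYP-D3(BJ)/def2-SVP in the gas phase.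

Now the ring product against the two starting molecules. The optimised structures give a -37.7 kcal/mol reaction energy in electronic energy between the separate, relaxed molecules of the two sides at B3LYP-D3(BJ)/def2-SVP in the gas phase. The single point with the swapped basis set gives a -42.6 kcal/mol reaction energy in electronic energy between the separate, relaxed molecules of the two sides at B3LYP-D3(BJ)/6-31G(d)//B3LYP-D3(BJ)/def2-SVP in the gas phase. The remaining single point gives a -43.6 kcal/mol reaction energy in electronic energy between the separate, relaxed molecules of the two sides at M06-2X/def2-TZVP//B3LYP-D3(BJ)/def2-SVP in the gas phase.

Now each single point beside the geometry's own level, in the same order. Going from B3LYP-D3(BJ)/def2-SVP to B3LYP-D3(BJ)/6-31G(d)//B3LYP-D3(BJ)/def2-SVP, in electronic energy in the gas phase, lowers the barrier, counted from the separated molecules, by 1.8 kcal/mol. For the second single point, going from B3LYP-D3(BJ)/def2-SVP to M06-2X/def2-TZVP//B3LYP-D3(BJ)/def2-SVP, in electronic energy in the gas phase, raises the barrier, counted from the separated molecules, by 3.9 kcal/mol.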